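Notes to self, reading the drawing before anything else: `Fc1ccc([N:4]=[N+:3]=[N-:7])cc1.CCS(=O)(=O)[C:9]#[N:1]>>CCS(=O)(=O)[c:9]1[n:4](-c2ccc(F)cc2)[n:3][n:7][n:1]1`. Partner A is `[N-:7]=[N+:3]=[N:4]c1ccc(F)cc1`, which bears N3, N4 and N7, and partner B is `CCS(=O)(=O)[C:9]#[N:1]`, which bears N1 and C9. N4 is the azide nitrogen joined to the benzene ring, which carries fluorine para to it. N3 is the central nitrogen of the chain, and N7 at the far end carries no substituent. On partner B, C9 holds the ethylsulfonyl group through sulfur, and N1 is the bare end of the cyano group. So each partner brings one substituted end and one bare end.

The step drawn here, read from left to right, is a 1,3-dipolar cycloaddition of an organic azide to a cyano group.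

The labels pair the ends up: substituted N4 meets substituted C9, and bare N7 meets bare N1. Two bonds have to form, N4-C9 and N7-N1, and nothing is drawn as breaking. The product holds a five-membered ring of four nitrogens and one carbon, with the benzene ring on one nitrogen and the ethylsulfonyl group on the carbon.

What is open? Does the ring close in one passage, or does an intermediate stand on the way? How long are N4-C9 and N7-N1 at the saddle point, and how far has each come? Which partner gives electrons? How high is the climb, and where does the step end?

As for the passage, along the path the bonds change in one stage. The saddle point shows lengths of 1.87 Å for N4-C9 and 2.22 Å for N7-N1 at the transition state. For comparison, the finished ring has N4-C9 at 1.35 Å at the product end of the path and N7-N1 at 1.35 Å.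

Now progress, in bond orders. The charges are IAO charges and the bond orders are of Wiberg's kind, in the IAO basis, at B3LYP-D3(BJ)/def2-SVP. N4-C9 has made 34% of its change in bond order at the transition state, and N7-N1 has made 22% of its change in bond order. On average the two forming bonds stand at 28% of their change in bond order, and the saddle point is early. N3-N7 and C9-N1 also belong to the new ring, and the calculation has a bond order of 2.19 for N3-N7 at the transition state and a bond order of 2.47 for C9-N1.

Which way do the electrons go? Partner A has given up 0.18 e of charge at the transition state, and partner B has taken up 0.18 e of charge at the transition state. Atom by atom, the cyano end shows a charge of -0.17 e on N1 at the reactant end of the path against a charge of -0.28 e on N1 at the transition state. The frontier orbitals speak to the same question: the gap from the HOMO of partner B to the LUMO of partner A at B3LYP-D3(BJ)/def2-SVP, 7.9 eV, is larger than the gap from the HOMO of partner A to the LUMO of partner B at B3LYP-D3(BJ)/def2-SVP, 5.2 eV.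

Next, the height of the climb. The level is ωB97M-V/def2-TZVP//B3LYP-D3(BJ)/def2-SVP in the gas phase, the energies are given in free energy (harmonic, 1 M) and a barrier is counted from the complex of the two partners, unless something else is named. The climb comes out as a barrier that comes to 24.7 kcal/mol in free energy (harmonic, 1 M) above the complex of the two partners at ωB97M-V/def2-TZVP//B3LYP-D3(BJ)/def2-SVP in the gas phase. And the far end of the path? The step closes with a reaction energy of -25.9 kcal/mol in free energy (harmonic, 1 M) between the minima at the two ends of the path at ωB97M-V/def2-TZVP//B3LYP-D3(BJ)/def2-SVP in the gas phase.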